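What happens in the reaction `C=C[N:7]=[N+:9]=[N-:6].CC(=O)OC[C:1]#[C:2]C>>C=C[n:7]1[n:9][n:6][c:1](COC(C)=O)[c:2]1C`, how high is its barrier, and what does its transition state look like?

At first sight the forecaster thought that an alkyne with a group on each end would be a reluctant partner for an azide. As drawn, from left to right, this step is a 1,3-dipolar cycloaddition of an azide to an alkyne. Partner A is `C=C[N:7]=[N+:9]=[N-:6]`, which bears N6, N7 and N9, and partner B is `C[C:2]#[C:1]COC(C)=O`, which bears C1 and C2. In the drawing N7 carries the vinyl group, N9 is the middle nitrogen of the azide and N6 is its terminal nitrogen. C1 carries the acetoxymethyl group and C2 the methyl group, and these two carbons share the triple bond. The azide chain runs N7, N9, N6, so its two end nitrogens are the atoms that bond to the two alkyne carbons. Two bonds form, N7-C2 and N6-C1. The product is drawn with a five-membered ring that holds three nitrogens and two carbons. The ester group takes part in no bond change as drawn, and the vinyl group keeps its double bond in the product.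

The forecaster reasoned that the orbitals of this alkyne would be neither strongly raised nor strongly lowered. It judged that the vinyl group would be mildly conjugating and would ease the climb only slightly. From these points the forecaster inferred a figure for the barrier. The forecaster mistook N6 for the more nucleophilic end, which in an azide is the substituted nitrogen, here N7. It reasoned that C1 would be the slightly more electrophilic end of the alkyne and mistook it for the more open one, though the acetoxymethyl group on C1 is larger than the methyl group on C2. For those reasons N6-C1 was thought to be the shorter forming bond at the transition state, and N7-C2 should be the longer one. The forecaster inferred a distance for each of the two bonds from that contrast. The forecaster pictured both forming bonds still well above their final lengths at the transition state, with the azide only partly bent. It concluded that this transition state would be central on the path.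

The calculation takes up these matters in turn, beginning with the frontier orbitals of the two molecules. Partner A shows the HOMO of partner A at -6.6 eV at B3LYP-D3(BJ)/def2-SVP and the LUMO of partner A at -1.1 eV at B3LYP-D3(BJ)/def2-SVP. Partner B shows the HOMO of partner B at -7.1 eV at B3LYP-D3(BJ)/def2-SVP and the LUMO of partner B at 0.2 eV at B3LYP-D3(BJ)/def2-SVP. The gap from the HOMO of partner B to the LUMO of partner A at B3LYP-D3(BJ)/def2-SVP, 6.0 eV, is smaller than the gap from the HOMO of partner A to the LUMO of partner B at B3LYP-D3(BJ)/def2-SVP, 6.9 eV.

How high is the climb? For its energy, here the level is ωB97M-V/def2-TZVP//B3LYP-D3(BJ)/def2-SVP in the gas phase, energies are told in electronic energy and a barrier is measured from the separated molecules, save where something else is named. The two molecules face a barrier that comes to 19.6 kcal/mol above the separated molecules, in electronic energy at ωB97M-V/def2-TZVP//B3LYP-D3(BJ)/def2-SVP in the gas phase. The blind forecast of 27.0 kcal/mol for the barrier in electronic energy above the separated molecules at ωB97M-V/def2-TZVP//B3LYP-D3(BJ)/def2-SVP in the gas phase turned out 7.4 kcal/mol too high. For the whole step the calculation gives a reaction energy of -74.6 kcal/mol between the separate, relaxed molecules of the two sides, in electronic energy at ωB97M-V/def2-TZVP//B3LYP-D3(BJ)/def2-SVP in the gas phase.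

How long are the forming bonds at the saddle point? The path runs in one stage, through a structure with a single imaginary frequency of 348i cm-1. The optimised structure has N7-C2 at 2.25 Å at the transition state. The forecast of 2.35 Å for N7-C2 turned out 0.10 Å too long, which counts as a hit. The other forming bond appears as N6-C1 at 2.14 Å. The forecast of 2.15 Å for N6-C1 turned out 0.01 Å too long, which counts as a hit. In the motion over the saddle point, N6-C1 makes up 69% of the stretching of the two forming bonds in the imaginary mode, and N7-C2 makes up 31% of the stretching of the two forming bonds in the imaginary mode. The finished ring has N7-C2 at 1.37 Å at the product end of the path and N6-C1 at 1.37 Å.

The electrons give a second view of the same structure, and charges are IAO charges and bond orders are Wiberg bond orders in the IAO basis, at B3LYP-D3(BJ)/def2-SVP. The new links carry N7-C2 with a bond order of 0.24 at the transition state and N6-C1 with a bond order of 0.30. Of the bonds already present in the reactants, the structure keeps N9-N6 with a bond order of 2.11 and C2-C1 with a bond order of 2.46. Between the molecules, partner B has given up 0.06 e of charge at the transition state, and partner A has taken up 0.06 e of charge at the transition state. The charge at one end of the new link runs from -0.25 e on N7 at the reactant end of the path to -0.18 e on N7 at the transition state. At the other end it runs from -0.03 e on C2 at the reactant end of the path to 0.02 e on C2 at the transition state.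

How far have the bonds come at that point? N7-C2 has covered 20% of the way to its product bond order, and N6-C1 has covered 23% of the way to its product bond order. The two forming bonds have made 21% of their change in bond order on average, and the pair shows a synchronicity of 0.93 at the transition state. As for the position on the path, the blind forecast that the transition state would be central does not hold: this is an early transition state.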